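For the bonds to be made and broken, we put the labelled step on the board: `C([CH:2]=[CH2:5])N(c1[c:7]nc(s1)Cc1ccccc1)C(=O)c1n[nH]c2c1cccc2>>[nH]1nc(c2ccccc21)C(N1c2sc(Cc3ccccc3)n[c:7]2[C@H:2]([CH2:5])C1)=O`. C2-C7 forms, nothing is drawn as breaking, and C5-C2 becomes a single bond. The change drawn is an attack of an aryl radical on an allyl group that closes a five-membered ring.

Now we read the neighbours. C7 carries the unpaired electron and belongs to the ring holding sulfur and nitrogen, bonded to the ring nitrogen and to the ring carbon that bears the amide nitrogen. That amide nitrogen also carries the allyl group, whose methylene carbon is attached to C2, and C5 is the terminal carbon of the alkene. The carbonyl carbon on the same nitrogen bears an indazole ring, and a benzyl group stands on the ring carbon between sulfur and nitrogen. In the product, C2 is a stereocentre inside the new ring, and C5 is a methylene carbon outside it, carrying the unpaired electron.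

We have questions for the board. How far apart are C2 and C7 in the transition structure? How much has C5-C2 stretched there? How high is the barrier, and where does the step finish?

For the alkene, the computation yields C5-C2 of length 1.32 Å at the reactant end. The transition state shows C2-C7 measuring 2.23 Å at the saddle, with C5-C2 at 1.35 Å in the transition structure. The product has C2-C7 measuring 1.51 Å at the path's product end, with a C5-C2 length of 1.48 Å at the product end of the path.

We turn to the energies. For these, the zero is the reactant-side minimum, with gas-phase free energy (low modes treated after Grimme, at 298 K and 1 atm). The origin of both geometries and energies is OrbMol v2 (a neural network potential). The step has an 8.2 kcal/mol barrier. For the finish, we find a reaction energy of -28.3 kcal/mol, from the first minimum to the last. The barrier belongs to a single initial conformer. The potential stands in for ωB97M-V with def2-TZVPD.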